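Read the two alkenes as drawn: `[CH2:7]=[CH:2]OC` carries a methoxy group and `[CH2:7]=[CH:2]C(=O)OC` a methoxycarbonyl group, and nothing else differs. Each meets the same reactant, `[CH:4]#[N+:6][S-:8]`, and each ends as a ring, `CO[C@@H:2]1[CH2:7][CH:4]=[N:6][S:8]1` and `COC(=O)[C@@H:2]1[CH2:7][CH:4]=[N:6][S:8]1`. The varied group stands on C2, which is itself one of the reacting atoms. Two bonds form: S8-C2 at the carbon with the group and C4-C7 at the terminal carbon C7, its direct neighbour.

The forecaster reasoned that the three-atom reactant would work mainly through its occupied orbitals. It thought that such a reactant should pair best with an alkene having a low empty orbital. The forecaster expected the ester group to pull that empty orbital down and to spread density at C2 into the carbonyl. It expected the methoxy group to do the opposite and raise the occupied orbital of the alkene. The forecaster expected the methoxycarbonyl member to have the lower barrier, and it guessed how wide the gap would be.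

The level is ωB97M-V/def2-TZVP//B3LYP-D3(BJ)/def2-SVP in the gas phase and the energies are given in electronic energy, unless something else is named; a barrier is counted from the separated molecules. On the order of the two members, the blind forecast that the methoxycarbonyl member would have the lower barrier holds: the barrier in electronic energy above the separated molecules at ωB97M-V/def2-TZVP//B3LYP-D3(BJ)/def2-SVP in the gas phase for the methoxy member, 8.0 kcal/mol, is higher than that for the methoxycarbonyl member, 5.2 kcal/mol. The blind forecast of 3.0 kcal/mol for the gap by which the methoxycarbonyl member would lie below the other, both barriers taken in electronic energy above the separated molecules at ωB97M-V/def2-TZVP//B3LYP-D3(BJ)/def2-SVP in the gas phase, came out 0.2 kcal/mol too large, which counts as a hit. With the methoxycarbonyl group on C2 in place of the methoxy group, the barrier in electronic energy above the separated molecules at ωB97M-V/def2-TZVP//B3LYP-D3(BJ)/def2-SVP in the gas phase of the methoxycarbonyl member lies 2.8 kcal/mol below that of the methoxy member.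

Now to the transition states themselves. Charges are IAO charges and bond orders are Wiberg bond orders in the IAO basis, at B3LYP-D3(BJ)/def2-SVP. The transition state is early in both members. The group stands on C2. The bond to ask about next is S8-C2, the one that closes onto that carbon. S8-C2 at the transition state of the methoxycarbonyl member, 2.88 Å, is shorter than that bond at the transition state of the methoxy member, 3.16 Å. The other new bond, C4-C7, forms at the terminal carbon. The two members are about the same in the C4-C7 distance and the charge on C4, all at the transition state.

What do the reacting atoms carry in each member? Start with the carbon that holds the group: the charge on C2 at the transition state of the methoxycarbonyl member, -0.18 e, is more negative than that at the transition state of the methoxy member, 0.10 e. The terminal carbon of the alkene comes next: the charge on C7 at the transition state of the methoxycarbonyl member, -0.27 e, is more positive than that at the transition state of the methoxy member, -0.36 e. On the sulfur end of the other reactant, the charge on S8 at the transition state of the methoxycarbonyl member, 0.05 e, is more positive than that at the transition state of the methoxy member, -0.09 e.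

Then comes the end of the step, the ring itself: the reaction energy in electronic energy between the separate, relaxed molecules of the two sides at ωB97M-V/def2-TZVP//B3LYP-D3(BJ)/def2-SVP in the gas phase for the methoxycarbonyl member, -53.1 kcal/mol, is lower than that for the methoxy member, -52.0 kcal/mol.

Which distance at the transition state goes along with the barrier in this pair?

In this pair the lower barrier in electronic energy above the separated molecules at ωB97M-V/def2-TZVP//B3LYP-D3(BJ)/def2-SVP in the gas phase goes with the shorter S8-C2 distance at the transition state.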